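`Fc1ccccc1[C:1]#[N+:4][S-:8].C[C:9]#[C:3]Br`

An ortho-fluorophenyl group sits on C1 of the nitrile sulfide `Fc1ccccc1[C:1]#[N+:4][S-:8]`, where C1 is tied by a triple bond to N4 and N4 carries S8. The charges as drawn are plus on N4 and minus on S8. The alkyne `C[C:9]#[C:3]Br` has a methyl group on C9 and a bromine atom on C3, with the triple bond C9-C3 between them. The reaction as drawn is `Fc1ccccc1[C:1]#[N+:4][S-:8].C[C:9]#[C:3]Br>>C[c:9]1[c:1](-c2ccccc2F)[n:4][s:8][c:3]1Br`. As drawn, from left to right, this step is a 1,3-dipolar cycloaddition of a nitrile sulfide to an alkyne.

The chain C1, N4, S8 has two ends, and these are the atoms that meet the alkyne. The alkyne has two different ends of its own, and the drawn product shows which goes where: C1 takes C9, the carbon with the methyl group, and S8 takes C3, the carbon with the bromine. Two bonds form, C1-C9 and S8-C3. Nothing breaks and nothing leaves: the bromine, the methyl group and the fluorinated ring each stay on the carbon that carried them in the reactants. C1-N4 and C9-C3, both triple as drawn in the reactants, are no longer triple in the product, and each now stands inside a new five-membered ring made of C1, N4, S8, C3 and C9. In that ring C1 bears the fluorinated aryl group, C9 the methyl group and C3 the bromine, while N4 and S8 carry no substituent. The drawn charges are gone, and the product is neutral at every atom.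

On geometries from B3LYP-D3(BJ)/def2-SVP throughout: electronic energies in the gas phase, with barriers from the separated molecules. The barrier of this step: 10.5 kcal/mol at B3LYP-D3(BJ)/def2-SVP; 12.8 kcal/mol at B3LYP-D3(BJ)/def2-TZVP; the move, +2.3 kcal/mol. That move has a median of +2.4 kcal/mol in its class (298 steps computed alike) and runs from +1.8 kcal/mol to +3.4 kcal/mol in eight of ten: this step lies inside that span. In eight of ten or more of these steps the class's median, added to the barrier at B3LYP-D3(BJ)/def2-SVP, gave the barrier at B3LYP-D3(BJ)/def2-TZVP to within 1.0 kcal/mol: on a next step of the class computed alike allow for that much. On this step itself 10.5 kcal/mol with the median added gives 12.9 kcal/mol, 0.1 kcal/mol from the 12.8 kcal/mol at B3LYP-D3(BJ)/def2-TZVP: within that allowance.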